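`CC(=O)[C:9]#[N+:8][O-:4].CO/[CH:7]=[CH:5]/C=O`

Two bonds have to be made in this cycloaddition, C9-C5 and O4-C7, and none is drawn as broken. The partners are the acetyl-bearing nitrile oxide `CC(=O)[C:9]#[N+:8][O-:4]` and the alkene `CO/[CH:7]=[CH:5]/C=O`, which carries a methoxy group on C7 and a formyl group on C5. In the nitrile oxide, C9 is triply bonded to the positively charged N8, and N8 holds the negatively charged O4. The product `CO[C@H:7]1[O:4][N:8]=[C:9](C(C)=O)[C@@H:5]1C=O` is a ring of five members, in which O4 is bound to C7, C7 to C5, C5 to C9, and C9 to N8 by a double bond. As drawn, the link C9-N8 drops to a double bond and the link C5-C7 drops to a single bond. The reacting atoms at the saddle point form a ring of five atoms.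

The drawn structures leave several matters open. How high is the barrier? Where on the path does the transition state lie? Do the two new bonds change side by side, or one after the other? Each of these is taken up below by following the reaction from the reactant end to the product end.

Two conventions are needed for that. As to energies, unless something else is named, an energy here is an electronic energy at B3LYP-D3(BJ)/def2-SVP in the gas phase, and a barrier is counted from the complex of the two partners. As to bonding, the bond orders are of Wiberg's kind, in the IAO basis.

The place to start is the reactant end of the stretch, where the two ends of each new bond face each other across the gap. In the calculation, at 1% of the stretch of the path in which the bonds change the electronic energy at B3LYP-D3(BJ)/def2-SVP in the gas phase is 7.7 kcal/mol above the complex of the two partners, with C9-C5 at 2.56 Å (bond order 0.06), O4-C7 at 2.58 Å (0.06).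

What to look at next is the top of the profile. For its position, the transition state lies at 33% of the stretch of the path in which the bonds change, and judged by how far the bond changes have come, the transition state is early. The height of the saddle point comes out as a 14.0 kcal/mol barrier in electronic energy above the complex of the two partners at B3LYP-D3(BJ)/def2-SVP in the gas phase. A single-point energy on the same geometry yields a 16.9 kcal/mol barrier in electronic energy above the complex of the two partners at ωB97M-V/def2-TZVP//B3LYP-D3(BJ)/def2-SVP in the gas phase.

Beyond the saddle point the question of sequence can be put to each new bond in turn. On the carbon side, C9-C5 is half changed at 44% of the stretch of the path in which the bonds change. On the oxygen side, O4-C7 is half changed at 61% of that stretch. In the computed sequence, along the path O4-C7 lags behind C9-C5. Whether an intermediate interrupts the course is a separate matter, and here the path has a single stage.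

What remains is the product end, where the ring atoms O4, C7, C5 and C9 are to be inspected again. There, at 99% of the stretch of the path in which the bonds change the electronic energy at B3LYP-D3(BJ)/def2-SVP in the gas phase is 22.4 kcal/mol below the complex of the two partners, with C9-C5 at 1.55 Å (bond order 0.94), O4-C7 at 1.58 Å (0.80).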